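In the lactone `CC[C@H]1[C@H](C=O)[C@@H:3]2[C:5](=O)[O:9][C@H:6]1[CH:2]=[CH:7]2`, a formyl group sits on the ring carbon bonded to C3, and an ethyl group sits on the ring carbon bonded to C6; these two substituted carbons are bonded to each other. C3 and C6 each bear one hydrogen, and three paths connect them. One runs through the two substituted carbons, one through the double bond between C2 and C7, with C7 on C3 and C2 on C6, and one through the ester unit, with the carbonyl carbon C5 on C3 and the ring oxygen O9 on C6. In the reaction, C3-C5 breaks and C6-O9 breaks in the same step, and the ester unit departs as carbon dioxide, `O=[C:5]=[O:9]`, in which O9-C5 rises to a double bond. The other product, `CC[C@H]1[C@H](C=O)[CH:3]=[CH:7][CH:2]=[CH:6]1`, is a cyclohexadiene with a six-membered carbon ring. In that ring C3-C7 and C2-C6 rise to double bonds and C7-C2 drops to a single bond, and C3 and C6, each with its one hydrogen, are now alkene carbons.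

42 reactions that we have computed ourselves make up a card (a summary in numbers, counted over reactions of one class) of this reaction's class: each is, as drawn, a retro-Diels-Alder loss of carbon dioxide from the bicyclic adduct of a 2-pyrone and an alkene; all of them start from the adduct of a 2-pyrone and an (E)-1,2-disubstituted alkene. At ωB97M-V/def2-TZVP//B3LYP-D3(BJ)/def2-SVP in the gas phase, all energies are electronic; a barrier counts from the minimum at the reactant end of the path. 38.3 kcal/mol is the card's median barrier, and 35.5 kcal/mol to 39.2 kcal/mol holds eight of ten of its barriers. The card checks itself: one member is left out and estimated by the median of the rest, and so each in turn; the mean miss is 1.2 kcal/mol, and for 76% of the members the estimate comes within two kcal/mol. Without this reaction in the count the card's median, its estimate, is 38.3 kcal/mol. Computed for this reaction itself, the barrier is 38.3 kcal/mol. Against the card's middle eight tenths this barrier lies inside the span. The estimate meets the calculated barrier to the tenth; the card's mean error is 1.2 kcal/mol. At the saddle point, for C3-C5 the card's middle eight tenths run from 1.77 Å to 1.89 Å, the card's estimate is 1.79 Å, the calculated length 1.79 Å; for C6-O9 the card's middle eight tenths run from 2.08 Å to 2.22 Å, the card's estimate is 2.18 Å, the calculated length 2.20 Å.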